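`CS(=O)(=O)[N:5]1[CH2:1][CH2:6][CH:4]([n:3]2c(=O)c(Oc3ccc(F)cc3F)cc3cnc(NC4CCOCC4)nc32)[CH2:7][CH2:2]1`

We start with a fused pair of nitrogen rings, a pyridone sharing an edge with a pyrimidine. Further rings hang off this pair. A difluorophenyl ring joins the pyridone through an ether oxygen, with its fluorines ortho and para to that oxygen. A tetrahydropyran joins the pyrimidine through an amine nitrogen. A piperidine joins through a single bond from its C4 to the lactam nitrogen N3.

On the board we draw `CS(=O)(=O)[N:5]1[CH2:1][CH2:6][CH:4]([n:3]2c(=O)c(Oc3ccc(F)cc3F)cc3cnc(NC4CCOCC4)nc32)[CH2:7][CH2:2]1`

No bond forms or breaks: this is a piperidine ring passing out of its chair.

The atoms that move are C2-C7-C4-C6-C1-N5, and we trace them as one loop. N5 carries a methanesulfonyl group and sits opposite C4 across the ring. C4 carries the whole fused pair through N3, with the lactam carbonyl beside that nitrogen. C1, C2, C6 and C7 are plain methylene carbons. The phenoxy group and the tetrahydropyran ride along as passengers at the far end of the fused pair.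

The neural network potential OrbMol v2 supplied geometries and energies.

The drawing leaves several things open, and we write them on the board. Where does the fused pair sit on the starting chair? What shape does the ring take on leaving it? Does the pucker deepen along the way? Does N5 stay pyramidal under its sulfonyl group? How high does the barrier lie, and where does the second minimum lie?

We take the shape first. N3 on C4 is equatorial in the starting chair. The ring sets out as a chair and ends as a boat-like form. The ring's puckering amplitude is 0.53 Å in the chair, 0.55 Å at the top of the barrier and 0.66 Å in the boat-like form. The angle sum at N5 goes from about 350° in the chair to 359° at the top of the barrier and to about 360° in the boat-like form.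

Now we turn to the energies.

Barriers start from the starting form, as gas-phase electronic energy, unless said otherwise.

We find a saddle point 5.2 kcal/mol above the start in electronic energy and a free energy barrier of 5.6 kcal/mol at 298 K (low modes treated after Grimme).

One initial conformer stands behind the barrier.

The second minimum sits 3.6 kcal/mol above the first in electronic energy. We also note 1.6 kcal/mol in electronic energy for the reverse step.

The potential imitates ωB97M-V in def2-TZVPD.

In free energy at 298 K the end lies at 3.7 kcal/mol against the start.

This is the first leg of a ring inversion; the way on to the other chair was not computed.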